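Here is the step, `C1C[N+:4]([O-:9])=[CH:2]C1.CC[N:6]=[C:7]=[S:3]>>CC/[N:6]=[C:7]1/[O:9][N:4]2CCC[C@H:2]2[S:3]1`, and your job is to find the bonds that have to be made and broken. C2-S3 forms and O9-C7 forms; those are the two new bonds. Is anything broken outright? No: C2-N4 drops to a single bond and S3-C7 drops to a single bond, yet the atoms of each pair stay joined.

Now look at the partners. The left partner is a five-membered ring with one nitrogen. That nitrogen, N4, carries O9 and is double-bonded to C2; it bears the positive formal charge, and O9 bears the negative one. The right partner has an ethyl group on N6, and C7 stands between N6 and S3 with a double bond to each. The product has a new five-membered ring fused to the old one.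

The step drawn here, read from left to right, is a 1,3-dipolar cycloaddition of a nitrone to an isothiocyanate. This way round at the carbon-sulfur double bond is one of several ways in which these two partners could add: at either double bond of the isothiocyanate group, and either way round at each; calculation alone does not settle which way such partners take in an experiment.

So how high is the barrier? And which number do you quote, once several kinds of energy and several levels are on the table? The level is ωB97M-V/def2-TZVP//B3LYP-D3(BJ)/def2-SVP in the gas phase, the energies are given in electronic energy and a barrier is counted from the separated molecules, unless something else is named. For this saddle point the calculation gives a barrier that comes to 7.8 kcal/mol above the separated molecules, in electronic energy at ωB97M-V/def2-TZVP//B3LYP-D3(BJ)/def2-SVP in the gas phase.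

Start with the kinds of energy. Zero-point energy is the energy of vibration that a molecule keeps even in its lowest vibrational state. With that term included, you have a barrier that comes to 8.8 kcal/mol above the separated molecules, in electronic energy with zero-point energy at ωB97M-V/def2-TZVP//B3LYP-D3(BJ)/def2-SVP in the gas phase. Take enthalpy next, and you find a barrier that comes to 8.3 kcal/mol above the separated molecules, in enthalpy at ωB97M-V/def2-TZVP//B3LYP-D3(BJ)/def2-SVP in the gas phase. What about free energy? Here the calculation arrives at a barrier that comes to 21.5 kcal/mol above the separated molecules, in free energy (harmonic, 1 atm) at ωB97M-V/def2-TZVP//B3LYP-D3(BJ)/def2-SVP in the gas phase. How are the low modes handled? Treated after Grimme, they leave you with a barrier that comes to 22.0 kcal/mol above the separated molecules, in free energy (low modes after Grimme, 1 atm) at ωB97M-V/def2-TZVP//B3LYP-D3(BJ)/def2-SVP in the gas phase. And the standard state? The harmonic treatment then gives a barrier that comes to 19.6 kcal/mol above the separated molecules, in free energy (harmonic, 1 M) at ωB97M-V/def2-TZVP//B3LYP-D3(BJ)/def2-SVP in the gas phase. The Grimme treatment gives a barrier that comes to 20.2 kcal/mol above the separated molecules, in free energy (low modes after Grimme, 1 M) at ωB97M-V/def2-TZVP//B3LYP-D3(BJ)/def2-SVP in the gas phase.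

Now keep the geometries and change the level. With the saddle point and the minima on both sides kept as optimised at B3LYP-D3(BJ)/def2-SVP, the barrier in electronic energy above the separated molecules in the gas phase comes to 7.7 kcal/mol at B3LYP-D3(BJ)/def2-SVP, 10.8 kcal/mol at B3LYP-D3(BJ)/def2-TZVP, 9.9 kcal/mol at M06-2X/def2-TZVP, 10.9 kcal/mol at ωB97X-D/6-311+G(d,p) and 7.8 kcal/mol at ωB97M-V/def2-TZVP. Set each against the level of the geometry itself. Take the same functional with the new basis set: going from B3LYP-D3(BJ)/def2-SVP to B3LYP-D3(BJ)/def2-TZVP//B3LYP-D3(BJ)/def2-SVP, in electronic energy in the gas phase, raises the barrier, counted from the separated molecules, by 3.1 kcal/mol. Turn to the next functional, and going from B3LYP-D3(BJ)/def2-SVP to M06-2X/def2-TZVP//B3LYP-D3(BJ)/def2-SVP, in electronic energy in the gas phase, raises the barrier, counted from the separated molecules, by 2.2 kcal/mol. For the remaining one, going from B3LYP-D3(BJ)/def2-SVP to ωB97X-D/6-311+G(d,p)//B3LYP-D3(BJ)/def2-SVP, in electronic energy in the gas phase, raises the barrier, counted from the separated molecules, by 3.2 kcal/mol.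

Where does the step lead? The step shows a reaction energy that comes to 0.0 kcal/mol between the minima at the two ends of the path, in electronic energy at B3LYP-D3(BJ)/def2-SVP in the gas phase. It also shows a reaction energy that comes to -9.4 kcal/mol between the minima at the two ends of the path, in electronic energy at ωB97M-V/def2-TZVP//B3LYP-D3(BJ)/def2-SVP in the gas phase.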